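Question: for `C#[CH:7].C[C:5](=O)[C:9](N)=O>>C#[C:7][C:5](C)=O.N[CH:9]=O`, how high is the barrier, how long are the two breaking bonds at the saddle point, and where does the saddle point lie between the two sides?

The forecaster thought at once of an exchange of sigma bonds among four centres. As drawn, the reactants are `C#[CH:7]` and `C[C:5](=O)[C:9](N)=O`, and the products are `C#[C:7][C:5](C)=O` and `N[CH:9]=O`. C7-H7 breaks and C9-C5 breaks. C5-C7 forms and C9-H7 forms. The reacting atoms H7, C7, C5 and C9 make a ring of four atoms at the transition state.

The forecaster reasoned that no catalyst, no stabilising charge and no helpful electron count assists such an exchange. It expected that two strong sigma bonds would have to be heavily disturbed in a tight four-membered arrangement. The barrier should therefore be very high. Some relief was expected from the neighbouring groups. The forecaster argued that the link between the two carbonyl carbons should be weaker than an ordinary carbon-carbon bond. It reasoned that both fragments released from it would be acyl-like and would be steadied by lone pairs on the adjacent oxygen and nitrogen. The forecaster pictured the alkynyl hydrogen as fairly acidic and expected it to shift with proton-like character toward the amide carbon. The alkynyl carbon was expected to attack the acetyl carbon in turn. Against this relief, the forecaster judged that the bond from hydrogen to an alkyne carbon should be very strong.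

On the balance of the two sides, the forecaster reasoned that a strong bond to hydrogen and a weak carbon-carbon bond would be traded for a weaker formyl bond to hydrogen and a stronger carbon-carbon bond. The overall change in energy should then be small, and the forecaster concluded that the transition state should be central. For the geometry, it expected the hydrogen to sit about in the middle of its transfer, with its old bond clearly stretched. The forecaster thought that the carbon-carbon bond would have to open considerably to admit the hydrogen and the alkynyl carbon.

The RGD1 data set reports no path followed from this saddle point at a DFT level; it assigned the saddle point to this reaction with a trained classifier. The saddle point and the energies are the set's: electronic energies at B3LYP-D3/TZVP in the gas phase, each side as the set optimised it, each molecule on its own. Ours, at B3LYP-D3(BJ)/def2-SVP on the set's geometries, are the bond orders (Wiberg, IAO basis) and the IAO charges.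

The optimised saddle point has a C7-H7 distance of 1.35 Å at the transition state. For this bond to hydrogen, the forecast of 1.40 Å for C7-H7 is 0.05 Å longer than the calculated value and counts as a hit. The other breaking bond appears with a C9-C5 distance of 2.10 Å. The forecast of 2.15 Å for C9-C5 is 0.05 Å longer than the calculated value and counts as a hit. The two forming bonds complete the ring, with a C9-H7 distance of 1.47 Å and a C5-C7 distance of 1.93 Å.

The bond orders tell how far each bond has changed. Among the breaking bonds, C7-H7 has made 60% of its change in bond order, and C9-C5 has made 66% of its change in bond order. Among the forming bonds, C9-H7 has made 33% of its change in bond order, and C5-C7 has made 40% of its change in bond order. Across the ring, the four forming and breaking bonds have made 50% of their change in bond order on average. As to where the saddle point lies: the blind forecast that the transition state would be central holds: this is a central transition state.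

Now the energies. Between the two sides the calculation finds a reaction energy that comes to 2.8 kcal/mol. The back reaction meets a reverse barrier of 77.1 kcal/mol above the separate products. In the forward direction the computed result is a 79.9 kcal/mol barrier above the separate reactants. Concerning that height, the blind forecast of 85.0 kcal/mol for the barrier lies 5.1 kcal/mol over the calculated value.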